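The question is what number "the barrier" of the step `C[C:2](C)=[N+:8]=[N-:1].C[C:7](C)=[CH2:6]>>C[C:2]1(C)[N:8]=[N:1][CH2:6][C:7]1(C)C` stands for.

The ring in which the bonds change has five atoms: C2, N8, N1, C6 and C7. Two bonds form in it, C2-C7 and N1-C6. C2-N8 drops to a single bond, and C7-C6 drops to a single bond. C2 and C7 each carry two methyl groups, and C6 is a methylene end.

As drawn, from left to right, this step is a 1,3-dipolar cycloaddition of a diazo compound to an alkene.

One saddle point connects these structures, and its height can be quoted in several ways. From which starting point is the height counted? How far does the number move when the same geometries are taken to other levels of theory? How far does it move in a continuum solvent?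

Unless something else is named, an energy here is an electronic energy at ωB97M-V/def2-TZVP on geometries from B3LYP-D3(BJ)/def2-SVP in the gas phase, and a barrier is counted from the separated molecules. On that footing the calculation gives an 18.0 kcal/mol barrier in electronic energy above the separated molecules at ωB97M-V/def2-TZVP//B3LYP-D3(BJ)/def2-SVP in the gas phase.

Two partners offer a second starting point. The same saddle point then carries a 22.0 kcal/mol barrier in electronic energy above the complex of the two partners at ωB97M-V/def2-TZVP//B3LYP-D3(BJ)/def2-SVP in the gas phase.

The distance between these two starting points can be read at the level of the geometries as well. Counted from the complex of the two partners the barrier in electronic energy at B3LYP-D3(BJ)/def2-SVP in the gas phase is 5.3 kcal/mol higher than counted from the separated molecules. Keep basis-set superposition in mind: with a double-zeta basis, partners that sit close use each other's basis functions, so the complex and the saddle point both come out a few kcal/mol too low relative to the separated molecules.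

Next, the geometries stay as they are and only the method behind the energy changes. With the saddle point and the minima on both sides kept as optimised at B3LYP-D3(BJ)/def2-SVP, the barrier in electronic energy above the separated molecules in the gas phase comes to 14.4 kcal/mol at B3LYP-D3(BJ)/def2-SVP, 22.7 kcal/mol at B3LYP/6-31G(d), 19.3 kcal/mol at M06-2X/def2-TZVP, 17.4 kcal/mol at ωB97X-D/def2-SVP and 18.0 kcal/mol at ωB97M-V/def2-TZVP.

Each of these numbers can be set against the one from the level that produced the geometries. Taking them in turn, in electronic energy in the gas phase, the change from B3LYP-D3(BJ)/def2-SVP to B3LYP/6-31G(d)//B3LYP-D3(BJ)/def2-SVP raises the barrier, counted from the separated molecules, by 8.3 kcal/mol. Next, in electronic energy in the gas phase, the change from B3LYP-D3(BJ)/def2-SVP to M06-2X/def2-TZVP//B3LYP-D3(BJ)/def2-SVP raises the barrier, counted from the separated molecules, by 4.9 kcal/mol. Last, in electronic energy in the gas phase, the change from B3LYP-D3(BJ)/def2-SVP to ωB97X-D/def2-SVP//B3LYP-D3(BJ)/def2-SVP raises the barrier, counted from the separated molecules, by 3.0 kcal/mol.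

Two solvents remain, each treated with two continuum models. For the one, going from the gas phase to a conductor-like polarizable continuum model of acetonitrile at B3LYP-D3(BJ)/def2-SVP, in electronic energy, moves the barrier, counted from the separated molecules, by 0.9 kcal/mol, which counts as about the same, and going from the gas phase to the SMD (solvation model based on density) continuum model of acetonitrile at B3LYP-D3(BJ)/def2-SVP, in electronic energy, moves the barrier, counted from the separated molecules, by 0.6 kcal/mol, which counts as about the same. For the other, going from the gas phase to a conductor-like polarizable continuum model of toluene at B3LYP-D3(BJ)/def2-SVP, in electronic energy, moves the barrier, counted from the separated molecules, by 0.5 kcal/mol, which counts as about the same, and going from the gas phase to the SMD (solvation model based on density) continuum model of toluene at B3LYP-D3(BJ)/def2-SVP, in electronic energy, moves the barrier, counted from the separated molecules, by 0.7 kcal/mol, which counts as about the same.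

Where does the step lead? The product is the ring `C[C:7]1(C)[CH2:6][N:1]=[N:8][C:2]1(C)C`, in which N1 is bonded to C6 and N8 to C2, while C2 and C7 are joined directly. The path closes with a reaction energy in electronic energy between the minima at the two ends of the path at ωB97M-V/def2-TZVP//B3LYP-D3(BJ)/def2-SVP in the gas phase that comes to -35.1 kcal/mol, and beside it stands a reaction energy in electronic energy between the minima at the two ends of the path at B3LYP-D3(BJ)/def2-SVP in the gas phase that comes to -25.9 kcal/mol.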